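`[BH3-:2][NH3+:6].Cc1ccc([C:3](C(F)(F)F)=[O:9])cc1`

What does replacing the 4-methylphenyl group on C3 by a 4-(trifluoromethyl)phenyl group do to the double hydrogen transfer from `[BH3-:2][NH3+:6]` to the carbonyl group of an aryl trifluoromethyl ketone?

As drawn, C3 is the carbonyl carbon: it is double-bonded to O9 and carries a trifluoromethyl group and the aryl ring, and that much is common to `Cc1ccc(C(=O)C(F)(F)F)cc1` and `O=C(c1ccc(C(F)(F)F)cc1)C(F)(F)F`. On the other side, B2 holds H2, N6 holds H6, and B2 and N6 are bonded to each other. Written with labels, the step for the 4-methylphenyl member is `[BH3-:2][NH3+:6].Cc1ccc([C:3](C(F)(F)F)=[O:9])cc1>>[BH2:2][NH2:6].Cc1ccc([C@@H:3](C(F)(F)F)[OH:9])cc1`. H2 passes from B2 to C3 and H6 passes from N6 to O9, so H2-C3 and H6-O9 form, B2-H2 and H6-N6 break, and C3-O9 drops to a single bond. The varied group stands at the para position of the ring: the ring itself is attached to C3, an atom that gains a bond, and the varied group lies further off, on neither a reacting atom nor a neighbour of one.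

Two questions are open. What happens to the barrier? And which of the four bonds, at the transition state, differs between the members?

The level is ωB97M-V/def2-TZVP//B3LYP-D3(BJ)/def2-SVP in the gas phase and the energies are given in electronic energy, unless something else is named; a barrier is counted from the separated molecules. For the barrier, from the 4-(trifluoromethyl)phenyl member to the 4-methylphenyl member the barrier in electronic energy above the separated molecules at ωB97M-V/def2-TZVP//B3LYP-D3(BJ)/def2-SVP in the gas phase goes up by 2.1 kcal/mol, from 1.1 kcal/mol to 3.2 kcal/mol.

By bond order is meant the Wiberg bond order in the IAO basis, by charge the IAO charge, at B3LYP-D3(BJ)/def2-SVP. The transition state is early in both members. The aryl ring hangs on C3, and the bond to ask about now is the new one at that carbon, H2-C3, with B2-H2 as its partner at H2. Beside them stand the two bonds at H6. The 4-methylphenyl member has lengths of 1.42 Å for H6-O9 and 1.42 Å for H2-C3 and 1.12 Å for H6-N6 and 1.36 Å for B2-H2 at the transition state of the 4-methylphenyl member. The 4-(trifluoromethyl)phenyl member has lengths of 1.46 Å for H6-O9 and 1.43 Å for H2-C3 and 1.11 Å for H6-N6 and 1.35 Å for B2-H2 at the transition state of the 4-(trifluoromethyl)phenyl member. The comparison runs over distances and charges alike: the two members are about the same in the H2-C3 distance, the H6-N6 distance, the B2-H2 distance, the charge on H6, the charge on N6, the charge on B2, the charge on H2, the charge on C3 and the charge on O9, all at the transition state. That leaves H6-O9, the bond at the oxygen of the carbonyl group. H6-O9 at the transition state of the 4-methylphenyl member, 1.42 Å, is shorter than that bond at the transition state of the 4-(trifluoromethyl)phenyl member, 1.46 Å.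

How far has each bond come within a member? Start with the 4-methylphenyl member and the two bonds at H6: at the transition state of the 4-methylphenyl member, H6-O9 and H6-N6 are about equally far along. Across the two hydrogens, at the transition state of the 4-methylphenyl member, H2-C3 is further along than H6-N6, and B2-H2 is further along than H6-O9 at the transition state of the 4-methylphenyl member. The 4-(trifluoromethyl)phenyl member comes next, again with H6 in view: at the transition state of the 4-(trifluoromethyl)phenyl member, H6-O9 and H6-N6 are about equally far along. Across the two hydrogens there, at the transition state of the 4-(trifluoromethyl)phenyl member, H2-C3 is further along than H6-O9, and B2-H2 is further along than H6-O9 at the transition state of the 4-(trifluoromethyl)phenyl member.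

Where does the step end, with `BN` on one side and the alcohol on the other? At the end of the step, the reaction energy in electronic energy between the separate, relaxed molecules of the two sides at ωB97M-V/def2-TZVP//B3LYP-D3(BJ)/def2-SVP in the gas phase for the 4-(trifluoromethyl)phenyl member, -28.2 kcal/mol, is lower than that for the 4-methylphenyl member, -26.0 kcal/mol. Back at the barrier, the barrier in electronic energy above the separated molecules at B3LYP-D3(BJ)/def2-SVP in the gas phase for the 4-methylphenyl member, -2.7 kcal/mol, is higher than that for the 4-(trifluoromethyl)phenyl member, -4.7 kcal/mol.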